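Which bonds does the step `C[C:4](=[O:6])[CH:8]=[C:10]=[O:1].C1CC1[C:5]#[CH:7]>>C[c:4]1[o:6][c:5](C2CC2)[cH:7][c:10](=[O:1])[cH:8]1` make and lose, and how does it stand within its class?

A methyl group sits on C4, which also carries the oxygen O6, and a cyclopropyl group sits on C5, one end of the alkyne; C7, the other end, bears one hydrogen, as does C8, which lies between C4 and C10. The step drawn here, read from left to right, is a [4+2] cycloaddition of an alpha-oxoketene with an alkyne to a 4H-pyran-4-one.

One reactant, `C[C:4](=[O:6])[CH:8]=[C:10]=[O:1]`, is a ketene whose carbon C8 carries an acetyl group: C4 and O6 make up the ketone, and C8, C10 and O1 make up the ketene chain. The other reactant, `[CH:7]#[C:5]C1CC1`, is a terminal alkyne with a cyclopropyl substituent. The product, `C[c:4]1[cH:8][c:10](=[O:1])[cH:7][c:5](C2CC2)[o:6]1`, is a single molecule with a six-membered ring of five carbons and one oxygen. The new bonds are O6-C5 and C10-C7, and they close this ring. No pair of bonded atoms comes apart. O6-C4 drops to a single bond, C8-C10 drops to a single bond, and C4-C8 rises to a double bond. The triple bond C5-C7 becomes a double bond. C10, with O1 on it, is the carbonyl carbon of the ring.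

By reaction energy is meant the difference between the separate, relaxed molecules of the two sides; the geometries come from B3LYP-D3(BJ)/def2-SVP and stay the same at both levels; the energies are electronic, in the gas phase. This step's reaction energy is -64.0 kcal/mol at B3LYP-D3(BJ)/def2-SVP and -58.2 kcal/mol at ωB97M-V/def2-TZVP: a shift of +5.8 kcal/mol. For this class (277 counted steps), the median shift is +6.0 kcal/mol and eight of ten fall between +4.5 kcal/mol and +7.2 kcal/mol; among those counted, this step lies inside that span. With a further step of this class in hand, the reaction energy at ωB97M-V/def2-TZVP is estimated as the one at B3LYP-D3(BJ)/def2-SVP plus 6.0 kcal/mol; the margin is 1.5 kcal/mol (how far the span above reaches from its median); the margin tells how well the one level can stand in for the other in this class, not how accurate either is. On this step: -64.0 kcal/mol plus 6.0 kcal/mol gives -58.0 kcal/mol, where ωB97M-V/def2-TZVP gives -58.2 kcal/mol; the difference, 0.2 kcal/mol, is inside the margin.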